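`[CH2:3]=[S+:6][O-:4].CC(=O)c1ccc([C:9]#[CH:2])cc1`

S6 stands at the centre of the first molecule and bears a formal positive charge. It is joined to the methylene carbon C3, which carries two hydrogens, and to O4, which bears a formal negative charge. The second molecule is an alkyne with two different ends: C2 carries a hydrogen, and C9 carries a benzene ring with an acetyl group in the para position. The step as drawn is `[CH2:3]=[S+:6][O-:4].CC(=O)c1ccc([C:9]#[CH:2])cc1>>CC(=O)c1ccc([C:9]2=[CH:2][O:4][S:6][CH2:3]2)cc1`. The step drawn here, read from left to right, is a 1,3-dipolar cycloaddition of a sulfine (a thiocarbonyl oxide) to an alkyne. Two bonds form, C3-C9 and O4-C2. The drawing joins the methylene carbon to the ring-bearing end of the alkyne, and the oxygen to the end that carries the hydrogen. C3-S6 drops to a single bond, and C9-C2 is drawn triple on the left and double on the right. The product contains a five-membered ring, read round as C9, C2, O4, S6 and C3, in which C2 still carries its hydrogen and C3 its two hydrogens. The formal charges on S6 and O4 are absent from the product, and the acetyl group is drawn alike on both sides.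

The drawing names the bonds and leaves open the position of the transition state and the height of the barrier. Distances and bond orders describe the path, and by bond order is meant the Wiberg bond order in the IAO basis. For the energies, barriers are counted from the complex of the two partners; unless something else is named they are given in electronic energy, in the gas phase, at B3LYP-D3(BJ)/def2-SVP. The bonds to look at are C3-C9 and O4-C2: at 1% of the stretch of the path in which the bonds change the electronic energy at B3LYP-D3(BJ)/def2-SVP in the gas phase is 10.4 kcal/mol above the complex of the two partners, with C3-C9 at 2.71 Å (bond order 0.05), O4-C2 at 2.36 Å (0.09). Where does the transition state lie on the stretch in which the bonds change? The transition state lies at 34% of the stretch of the path in which the bonds change, and judged by how far the bond changes have come, the transition state is early. How high does the transition state stand above the complex of the two partners? The calculation gives a barrier in electronic energy above the complex of the two partners at B3LYP-D3(BJ)/def2-SVP in the gas phase that comes to 20.0 kcal/mol, and beside it stands a barrier in electronic energy above the complex of the two partners at ωB97M-V/def2-TZVP//B3LYP-D3(BJ)/def2-SVP in the gas phase that comes to 27.4 kcal/mol. The path has a single stage. C3-C9 and O4-C2 are again the bonds to look at: at 74% of the stretch of the path in which the bonds change the electronic energy at B3LYP-D3(BJ)/def2-SVP in the gas phase is 16.0 kcal/mol below the complex of the two partners, with C3-C9 at 1.87 Å (bond order 0.82), O4-C2 at 1.57 Å (0.92). The point at 74% of that stretch is not the path's end: its energy stands 43.0 kcal/mol above the minimum at the product end of the path. The step carries a -59.0 kcal/mol reaction energy in electronic energy between the minima at the two ends of the path at B3LYP-D3(BJ)/def2-SVP in the gas phase. The def2-SVP basis is too small for the bonds of oxidised sulfur. With the geometries unchanged, a better level, ωB97M-V/def2-TZVP, gives this step a reaction energy of -47.8 kcal/mol.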